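`CO[C:3]1=[C:6](c2ccccn2)[CH2:1][N:7]=[N:9][CH2:8]1>>CO[C:3]([C:6](c1ccccn1)=[CH2:1])=[CH2:8].[N:7]#[N:9]`

`CO[C:3]1=[C:6](F)[CH2:1][N:7]=[N:9][CH2:8]1>>CO[C:3]([C:6](F)=[CH2:1])=[CH2:8].[N:7]#[N:9]`

The two reactions drawn here belong to one class: read from left to right, each is a retro-Diels-Alder loss of dinitrogen from a 3,6-dihydropyridazine to a diene.

One group separates the two structures: the 2-pyridyl member has a 2-pyridyl ring on C6, and the fluoro member has a fluorine atom on that carbon. Everything else is shared. Each starting molecule is a six-membered ring with two neighbouring nitrogen atoms in it. Going round the ring, C1 is a methylene bonded to N7, N7 is double-bonded to N9, N9 is bonded to C8, another methylene, and C8 is bonded to C3. C3 carries a methoxy group and is double-bonded to C6, and C6 closes the ring to C1. Two bonds break: C1-N7 and C8-N9. No new bond joins atoms that were apart. Among the bonds that stay, C1-C6 rises to a double bond, C3-C8 rises to a double bond, C6-C3 drops to a single bond, and N9-N7 rises to a triple bond. The changed group stands on neither broken bond: C6 keeps its three neighbours and sits next to C1, which is one end of the broken C1-N7 bond. The products are dinitrogen, from N7 and N9, and an open-chain diene with the changed group on C6 and the methoxy group on C3.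

For either member a barrier is the height above the reactant at its lowest located minimum; the energies in both media rest on the geometries optimised in the gas phase; the kind of energy and the level stay the same throughout: electronic energy, at B3LYP-D3(BJ)/def2-SVP; at 1.0 kcal/mol or less a gap counts as too close to call.

The 2-pyridyl member comes to a barrier of 10.5 kcal/mol in the gas phase, the fluoro member to one of 12.4 kcal/mol; between the two lies a gap of 1.9 kcal/mol, the 2-pyridyl member being the lower.

In a conductor-like polarizable continuum model of toluene, the 2-pyridyl member has a barrier of 11.9 kcal/mol and the fluoro member one of 12.4 kcal/mol, a gap of 0.5 kcal/mol: too close to call.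

With the change of medium the 2-pyridyl member's barrier moves by +1.4 kcal/mol and the fluoro member's by 0.0 kcal/mol; taken as the fluoro member's barrier less the 2-pyridyl member's, the gap is +1.9 kcal/mol in the gas phase and +0.5 kcal/mol in the conductor-like model of toluene, a move of 1.4 kcal/mol.

Over 315 counted pairs, made of 253 reactions of this class, 1.1 kcal/mol is the median size of a barrier's move and 0.2 kcal/mol that of a gap's; eight of ten gaps move by 0.4 kcal/mol or less; of the 144 pairs whose gap is called in the gas phase, the order is kept in the conductor-like model of toluene by 127, turned round by none and too close to call for 17; this pair is among those counted.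

For a further pair of this class, the estimate of the gap in the conductor-like model of toluene is the gap in the gas phase, to within 0.4 kcal/mol in eight cases of ten; the barriers themselves move at least twice as far: 1.1 kcal/mol in the median against 0.2 kcal/mol; these numbers leave aside how near the continuum model comes to the truth.

For this pair the gap's move is 1.4 kcal/mol: beyond the 0.4 kcal/mol of eight in ten; the 2-pyridyl member has the lower barrier in the gas phase; in the conductor-like model of toluene the two are too close to call.

How often such an estimate holds was counted on some computed cases of the class; for further cases it may hold less often.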